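Let us start with what stands on the board, `CC(=O)N(C)[C:2](/[CH:6]=[CH:4]\[CH:8]=[CH2:1])=[CH2:5]`. C2 carries the nitrogen of an amide group, and that nitrogen also bears a methyl and an acetyl group. C2 is joined to the methylene end C5 and to C6. The chain runs on through C4 and C8 to the other methylene end, C1. In `CC(=O)N(C)[C:2]1=[CH:6][CH:4]=[CH:8][CH2:1][CH2:5]1` the two ends are joined, so a six-membered ring has closed. C1-C5 forms. C8-C4 and C6-C2 each rise to a double bond. C1-C8, C4-C6 and C2-C5 each drop to a single bond.

The forecaster reasoned that the chain ends must turn toward each other before they can meet, and that this cost would count in the barrier. It reasoned that the nitrogen on C2 should help the closure somewhat, and that the groups on nitrogen near C5 would take part of that help back. For the reaction energy, the forecaster argued that trading a pi bond for a sigma bond should release energy, and that the loss of conjugation would temper it.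

Now we need a convention: unless something else is named, an energy here is an electronic energy at ωB97M-V/def2-TZVP on geometries from B3LYP-D3(BJ)/def2-SVP in the gas phase, and a barrier is counted from the reactant at its lowest located minimum. For the climb to the saddle point we write down a barrier of 27.5 kcal/mol in electronic energy above the reactant at its lowest located minimum at ωB97M-V/def2-TZVP//B3LYP-D3(BJ)/def2-SVP in the gas phase. The blind forecast of 28.0 kcal/mol for the barrier in electronic energy above the reactant at its lowest located minimum at ωB97M-V/def2-TZVP//B3LYP-D3(BJ)/def2-SVP in the gas phase was 0.5 kcal/mol too high, which counts as a hit. On the other side of the arrow, the blind forecast of -19.0 kcal/mol for the reaction energy in electronic energy between the separate, relaxed molecules of the two sides at ωB97M-V/def2-TZVP//B3LYP-D3(BJ)/def2-SVP in the gas phase was 1.7 kcal/mol too high, which counts as a hit.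

Next we walk through the kinds of energy. Zero-point energy is the vibrational energy that a molecule keeps even in its ground vibrational state. Adding it, going from electronic energy to electronic energy with zero-point energy at B3LYP-D3(BJ)/def2-SVP in the gas phase moves the barrier, counted from the reactant at its lowest located minimum, by 0.3 kcal/mol, which counts as about the same. One column further on the board, going from electronic energy to enthalpy at B3LYP-D3(BJ)/def2-SVP in the gas phase moves the barrier, counted from the reactant at its lowest located minimum, by 0.9 kcal/mol, which counts as about the same. The harmonic treatment yields a barrier of 27.0 kcal/mol in free energy (harmonic, 1 atm) above the reactant at its lowest located minimum at ωB97M-V/def2-TZVP//B3LYP-D3(BJ)/def2-SVP in the gas phase. With the low modes handled after Grimme we get a barrier of 27.5 kcal/mol in free energy (low modes after Grimme, 1 atm) above the reactant at its lowest located minimum at ωB97M-V/def2-TZVP//B3LYP-D3(BJ)/def2-SVP in the gas phase. At the other standard state stands a barrier of 27.0 kcal/mol in free energy (harmonic, 1 M) above the reactant at its lowest located minimum at ωB97M-V/def2-TZVP//B3LYP-D3(BJ)/def2-SVP in the gas phase.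

Finally we keep the structures and change the level: on the geometries optimised at B3LYP-D3(BJ)/def2-SVP, the saddle point's and those of the minima on both sides, the barrier in electronic energy above the reactant at its lowest located minimum in the gas phase comes to 25.3 kcal/mol at B3LYP-D3(BJ)/def2-SVP, 27.4 kcal/mol at ωB97X-D/6-311+G(d,p), 26.8 kcal/mol at ωB97X-D/def2-SVP and 27.5 kcal/mol at ωB97M-V/def2-TZVP. Against the geometry's own level, in electronic energy in the gas phase, the change from B3LYP-D3(BJ)/def2-SVP to ωB97X-D/def2-SVP//B3LYP-D3(BJ)/def2-SVP raises the barrier, counted from the reactant at its lowest located minimum, by 1.5 kcal/mol. With the other basis, in electronic energy in the gas phase, the change from B3LYP-D3(BJ)/def2-SVP to ωB97X-D/6-311+G(d,p)//B3LYP-D3(BJ)/def2-SVP raises the barrier, counted from the reactant at its lowest located minimum, by 2.1 kcal/mol.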